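`C[C@@H:8](c1c(F)c(F)c(F)c(F)c1F)[OH:3].C1CC1[CH:5]=[O:9]>>C[C:8](c1c(F)c(F)c(F)c(F)c1F)=[O:3].C1CC1[CH2:5][OH:9]`

`C[C@@H:8](c1c(F)c(F)c(F)c(F)c1F)[OH:3].COC[CH:5]=[O:9]>>C[C:8](c1c(F)c(F)c(F)c(F)c1F)=[O:3].COC[CH2:5][OH:9]`

Read from left to right, both reactions drawn here are of one class: each is an uncatalysed transfer of two hydrogens from an alcohol to a carbonyl group.

One thing differs between the two drawings: the group on C5 of the aldehyde. The cyclopropyl member carries a three-membered carbon ring there, bonded to C5 through one of its ring carbons. The methoxymethyl member carries a methylene carbon that bears a methoxy group, and its ether oxygen stands two bonds away from C5. C5 is the aldehyde carbon and a reacting atom, so the varied group sits directly on an atom that gains a bond.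

The other partner is the same in both members: a secondary alcohol whose carbon, C8, bears a methyl group, a pentafluorophenyl ring, the hydrogen H8 and the oxygen O3, with H3 on O3. In each aldehyde, C5 is double-bonded to O9 and carries a hydrogen of its own.

Two bonds form and two break, alike in both members. H8-C5 forms and H8-C8 breaks, taking H8 from carbon to carbon. H3-O9 forms and O3-H3 breaks, taking H3 from oxygen to oxygen. C8-O3 rises to a double bond, and C5-O9 drops to a single bond.

The secondary alcohol ends as one ketone in both members, methyl pentafluorophenyl ketone, and C8 is no longer a stereocentre. The aldehyde ends as a primary alcohol: cyclopropylmethanol in the cyclopropyl member, methoxyethanol in the methoxymethyl member.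

The energies at both levels rest on the geometries optimised at B3LYP-D3(BJ)/def2-SVP; all barriers here are electronic energies in the gas phase; no lower barrier is named where the two lie within 1.0 kcal/mol; the two barriers have the same kind of zero: the separated molecules.

The cyclopropyl member's barrier stands at 18.9 kcal/mol and the methoxymethyl member's at 17.3 kcal/mol at B3LYP-D3(BJ)/def2-SVP; the methoxymethyl member's is the lower by 1.6 kcal/mol.

The cyclopropyl member comes to a barrier of 28.7 kcal/mol at ωB97M-V/def2-TZVP, the methoxymethyl member to one of 27.8 kcal/mol; the gap, 0.9 kcal/mol, is too close to call.

Between B3LYP-D3(BJ)/def2-SVP and ωB97M-V/def2-TZVP the two barriers move by +9.8 kcal/mol (the cyclopropyl member) and +10.5 kcal/mol (the methoxymethyl member); the gap between the two, counted as the methoxymethyl member's barrier less the cyclopropyl member's, changes from -1.6 kcal/mol to -0.9 kcal/mol, by 0.7 kcal/mol.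

For the 271 pairs counted in this class, which 267 reactions make up, by size, the median move is 9.2 kcal/mol for a barrier and 0.4 kcal/mol for a gap, and eight gaps of ten move by 0.9 kcal/mol or less; of the 163 pairs with a called gap at B3LYP-D3(BJ)/def2-SVP the order is the same at ωB97M-V/def2-TZVP for 126, the other way round for none and too close to call for 37; the class's count takes in this pair too.

As for a further pair of this class, the gap at B3LYP-D3(BJ)/def2-SVP stands for the gap at ωB97M-V/def2-TZVP, give or take 0.9 kcal/mol in eight cases of ten; a single barrier is another matter: its median move, 9.2 kcal/mol, is at least twice the gap's, 0.4 kcal/mol; these numbers are on the change of level alone, not on how true either level is.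

For this pair the gap's move is 0.7 kcal/mol: within the 0.9 kcal/mol that covers eight cases of ten; the pair's order, called at B3LYP-D3(BJ)/def2-SVP, comes too close to call at ωB97M-V/def2-TZVP.

How often such an estimate holds was counted on some computed cases of the class; for further cases it may hold less often.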